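`C/[CH:7]=[CH:4]/[CH-:2][N+:8](c1ccc(C#N)cc1)=[CH2:9]>>C[C@H:7]1[CH2:9][N:8](c2ccc(C#N)cc2)[CH:2]=[CH:4]1`

`C/[CH:7]=[CH:4]/[CH-:2][N+:8](C1OCCO1)=[CH2:9]>>C[C@H:7]1[CH2:9][N:8](C2OCCO2)[CH:2]=[CH:4]1`

As drawn, from left to right, either reaction is a 1,5-electrocyclisation of a C-vinyl azomethine ylide.

The single change between the two structures is the group on N8: an aromatic ring bearing a cyano group in the 4-cyanophenyl member, a saturated ring with two oxygens in the 1,3-dioxolan-2-yl member. Everything else in the two starting molecules is identical. Each is an open chain of five atoms, running C9, N8, C2, C4, C7. C9 is a methylene end, double-bonded to N8, which carries the formal positive charge. C2 is a CH next to N8 and carries the formal negative charge. C2 is singly bonded to C4, C4 is double-bonded to C7, and C7 bears a methyl group. In both reactions the two chain ends join: C9-C7 forms as the new bond, and no bond breaks. N8-C9 drops to a single bond, C4-C7 drops to a single bond, and C2-C4 rises to a double bond. In the 4-cyanophenyl member, N8 is bonded to a carbon of the aromatic ring, with the cyano group at the opposite ring position. In the 1,3-dioxolan-2-yl member, N8 is bonded to the ring carbon between the two oxygens. The changed group therefore sits on N8, which keeps the same three neighbours and stands next to C9, one end of the new bond. Each product is a neutral five-membered ring with one nitrogen atom. Its ring double bond is C2-C4, C7 bears the methyl group, and N8 bears the group that names the member.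

A gap is called only where it is larger than 1.0 kcal/mol; every barrier below is an electronic energy in the gas phase; one set of geometries, from B3LYP-D3(BJ)/def2-SVP, serves both levels; the zero of both barriers is the reactant at its lowest located minimum.

For the 4-cyanophenyl member the barrier at M06-2X/def2-TZVP is 8.8 kcal/mol, for the 1,3-dioxolan-2-yl member it is 10.1 kcal/mol: the 4-cyanophenyl member has the lower barrier, by 1.3 kcal/mol.

At ωB97M-V/def2-TZVP the barrier is 7.2 kcal/mol for the 4-cyanophenyl member and 7.8 kcal/mol for the 1,3-dioxolan-2-yl member; with 0.6 kcal/mol between the two, the barriers are too close to call.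

Set against M06-2X/def2-TZVP, ωB97M-V/def2-TZVP moves the 4-cyanophenyl member's barrier by -1.6 kcal/mol and the 1,3-dioxolan-2-yl member's by -2.3 kcal/mol; the 1,3-dioxolan-2-yl member's barrier less the 4-cyanophenyl member's makes a gap of +1.3 kcal/mol before the change and of +0.6 kcal/mol after, a move of 0.7 kcal/mol.

Among 169 counted pairs that 127 reactions of the class form, the median size of a barrier's move is 1.6 kcal/mol, that of a gap's move 0.2 kcal/mol; 0.6 kcal/mol or less is the move of eight gaps in ten; taken over the 84 pairs whose gap is called at M06-2X/def2-TZVP: the same order at ωB97M-V/def2-TZVP in 72, the other order in none, too close to call in 12; this pair is among those counted.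

As for a further pair of this class, the gap at ωB97M-V/def2-TZVP is estimated as the gap at M06-2X/def2-TZVP, plus or minus 0.6 kcal/mol in eight cases of ten; a barrier by itself moves by 1.6 kcal/mol in the median, at least twice as far as a gap (0.2 kcal/mol); these numbers are on the change of level alone, not on how true either level is.

Worked on this pair: a move of 0.7 kcal/mol, beyond the allowance of 0.6 kcal/mol; the order of the two is called at M06-2X/def2-TZVP and too close to call at ωB97M-V/def2-TZVP.

How often such an estimate holds was counted on some computed cases of the class; for further cases it may hold less often.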